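`CC1=CC(=O)O[C@H](CSc2[n:4][c:6](-[c:1]3c(Cl)ccc[cH:7]3)[c:9](-[c:5]3[cH:8]ccc[c:10]3[Cl:2])[nH:12]2)C1`

I start with the rings. An imidazole sits in the middle, and two chlorophenyl rings hang on its adjacent carbons, C6 and C9. A third arm leaves the carbon between N4 and N12: a sulfur, then a methylene, then a lactone ring carrying a methyl group and one ring double bond. Here is the whole molecule: `CC1=CC(=O)O[C@H](CSc2[n:4][c:6](-[c:1]3c(Cl)ccc[cH:7]3)[c:9](-[c:5]3[cH:8]ccc[c:10]3[Cl:2])[nH:12]2)C1`.

Coordinates and energies were produced by a neural network potential named OrbMol v2. I pick out the moving part, the single bond C9-C5 between the imidazole and the ring that holds C8 and C10. No bond forms or breaks: this is a turn around the bond between two aromatic rings, by way of the flat form. I set the sulfur arm aside for now. It starts on the carbon beyond N12, away from C9. Four atoms matter instead, and I find them on either side of C9 and C5. Next to the axis, C6 bears an aryl ring, N12 bears a hydrogen, C10 bears a chlorine and C8 bears a hydrogen.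

The drawing leaves me with questions. Which atoms meet as the rings pass? How far apart do the ring planes stand at each end? Which contacts get tight at the top? Does the axis stretch? Does the angle at C5 give way? Does the neighbouring ring on C6 sit still? What does the passage cost, and do the two minima share one energy?

I take the meeting of the edges first. In the flat form C6 lines up with C8, and N12 with C10. Now I follow the shape through the three points. The twist of one ring against the other reads 4° in the transition state, against about 45° in the form it leaves and about 45° in the form it reaches. The torsion angle C6-C9-C5-C10 measures 176° at the saddle point. Then I look at the contacts. On the edge where C6 faces C8, the closest contact at the transition state is C1···H8 at 2.33 Å. Where N12 passes C10, H12···Cl2 closes to 2.25 Å in the transition structure. Next I check the frame around the axis. C9-C5 keeps the value 1.47 Å from start to end. The angle C9-C5-C8 reads 118° in the transition structure, against 119° in the form it leaves and 119° in the form it reaches. I glance over at the other aryl ring. The group joined through C6-C1 turns as well. I keep one limit in view. The passage with C6 facing C10 was not computed.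

Then I turn to the energies. The potential aims to copy ωB97M-V/def2-TZVPD. I read every figure on that footing. The zero is the starting minimum, in gas-phase electronic energy, except where stated. The passage demands a climb of 3.8 kcal/mol in electronic energy to the saddle point, and I also get a barrier of 4.4 kcal/mol in free energy at 298 K, low modes treated after Grimme. The path began from one initial conformer. At the far end I compare the two minima. The second minimum sits 1.1 kcal/mol above the first in electronic energy. My notes also list 2.7 kcal/mol in electronic energy for the reverse step. The free energy of the step at 298 K comes to 0.7 kcal/mol.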